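At the reactant end of the path, before any bond has started to change, one molecule is present, and the step takes it to one product: `c1ccc(Cc2cc[n:7][c:5]([N:8]=[N+:4]=[N-:3])c2)cc1>>c1ccc(Cc2cc[n:7]3[n:3][n:4][n:8][c:5]3c2)cc1`. The step drawn here, read from left to right, is an azide-tetrazole ring closure. The reactant is built on a six-membered pyridine ring whose one ring nitrogen is N7. C5 is a ring carbon bonded to N7, and it bears the azido group, a chain of three nitrogen atoms. In that chain N8 is bonded to C5, N4 stands in the middle, and N3 is the free end. As drawn, N8 is double-bonded to N4, and N4 is double-bonded to N3. N4 bears a formal positive charge and N3 a formal negative charge. N7 carries no substituent. Its two neighbours in the ring are C5 and a carbon bearing hydrogen. The other neighbour of C5 in the ring is also a carbon bearing hydrogen, and the next atom round the ring is the carbon opposite N7, which carries the benzyl group. That group is a methylene unit joining the pyridine ring to a phenyl ring. The reacting atoms therefore bear the azido chain on C5 and nothing on N7, and the benzyl group stands on neither of them nor on a neighbour of N7.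

The step joins the free end of the azido chain to the ring nitrogen: the new bond N7-N3 forms. One bond forms and none breaks, and no hydrogen atom moves. C5-N8, drawn as a single bond in the reactant, gains double-bond character as a bond of the new ring. N4-N3 stays in place as a bond of that ring. The product has a five-membered ring fused to the six-membered ring, and the two rings share one bond. The five atoms of the new ring are N7, N3, N4, N8 and C5, with N7 and C5 as the shared atoms. The product carries no formal charges. No bond of the benzyl group changes, and in the product that group stands on the same ring carbon as in the reactant. How far a bond has come means the share that it has made of its change in Wiberg bond order between the path's two ends; energies are electronic, at B3LYP-D3(BJ)/def2-SVP, in the gas phase, counted from the minimum at the reactant end of the path. 20.2 kcal/mol up to the saddle point, +0.7 kcal/mol from end to end of the path. At the saddle point N7-N3 measures 1.99 Å (bond order 0.44). 36%: so far the forming bond has come at the saddle point; over 382 steps of the class, computed alike, the median is 36%, and the middle eight tenths run from 23% to 39%: this step lies inside that span. Up to a reaction energy of +0.9 kcal/mol, their median, these steps make up the half with the lower reaction energies, with saddle points at a median of 25%; the other half at 38%: in this class the bonds have come less far at the saddle points of the steps with the lower reaction energies; this step is of the half with the lower reaction energies. Three classes, computed alike and ordered by their median reaction energies, each with that median and, behind it, the median of how far the bonds have come at its saddle points: 120 steps of the kind an epoxidation of an alkene by a peracid (the Prilezhaev reaction): -52.6 kcal/mol, 28%; 195 steps of the kind a rearrangement of an isocyanide to a nitrile: -19.3 kcal/mol, 61%; this step's own class, 382 steps: +0.9 kcal/mol, 36%. Eight of ten or more of the steps of this step's class keep within 13 points of its median; allow for as much on a next step of the class; less far the lower that next step's reaction energy. On the same geometries the more reliable ωB97M-V/def2-TZVP gives this step a reaction energy of -5.0 kcal/mol. In electronic energy the step is therefore downhill, not uphill. At ωB97M-V/def2-TZVP the median reaction energy for this step's class would be about -5 kcal/mol in place of +0.9 kcal/mol, so over half of the steps counted for it are downhill, not uphill.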